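Could you walk me through what happens on the way from left to right in `C[C:7]1=[C:2](Cl)[CH2:1]S[CH2:9]1>>C[c:7]1[c:2](Cl)[cH:1]s[cH:9]1.[H][H]`, and how high the climb is?

Let us start with what the drawing shows. H1 sits on C1 and H9 sits on C9, and the sulfur atom joins these two carbons in the ring. C1 has C2 as its other ring neighbour, and C2 bears the chlorine. C9 has C7 as its other ring neighbour, and C7 bears the methyl group. C2-C7 is the double bond of the ring as drawn, while C1-C2 and C7-C9 are drawn single. Reading across the arrow, H1-C1 breaks, C9-H9 breaks and H1-H9 forms.

As drawn, from left to right, this step is a loss of dihydrogen from a five-membered ring (a 1,4-elimination across the ring).

What would one expect from the structures alone? The forecaster reasoned that two strong carbon-hydrogen bonds would have to stretch before H1-H9 could pay anything back. That cost should fix the height of the barrier. The chlorine on C2 was thought to polarize H1-C1, so that this bond should stretch first and run ahead of H1-H9. The forecaster judged that the payoff of the new ring would come only near the end, and that the transition state would sit roughly midway. The forecaster argued that no intermediate could intervene in the locked ring, and that the path would pass a single saddle in one stage.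

For the path itself, here the level is B3LYP-D3(BJ)/def2-SVP in the gas phase, energies are told in electronic energy and a barrier is measured from the minimum at the reactant end of the path, save where something else is named. Bond orders are Wiberg bond orders in the IAO basis.

Watch H1-H9, H1-C1 and C9-H9 as we go: once 7% of the stretch of the path in which the bonds change lies behind, the electronic energy at B3LYP-D3(BJ)/def2-SVP in the gas phase has come to 36.9 kcal/mol above the minimum at the reactant end of the path; H1-H9 measures 1.51 Å (bond order 0.06), H1-C1 measures 1.23 Å (0.85), C9-H9 measures 1.24 Å (0.85).

Where does the transition state lie? The transition state comes at 37% of the stretch of the path in which the bonds change. The blind forecast that the transition state would be central holds: the three forming and breaking bonds have made 50% of their change in bond order at the transition state, on average: by that measure (under 40% early, over 60% late) it is central; where it lies on the way, in per cent of the stretch, is another measure.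

How high is the summit? The climb comes out as a 65.3 kcal/mol barrier in electronic energy above the minimum at the reactant end of the path at ωB97M-V/def2-TZVP//B3LYP-D3(BJ)/def2-SVP in the gas phase. Alongside it stands a 62.1 kcal/mol barrier in electronic energy above the minimum at the reactant end of the path at B3LYP-D3(BJ)/def2-SVP in the gas phase. The blind forecast of 47.0 kcal/mol for the barrier in electronic energy above the minimum at the reactant end of the path at B3LYP-D3(BJ)/def2-SVP in the gas phase was 15.1 kcal/mol too low.

Do the bonds change together or one after the other? Along the path C9-H9 and H1-C1 change together. Turning to the sequence of the other pair: the blind forecast that H1-C1 would change before H1-H9 along the path stays open: the calculation does not settle it. The forecast that the path would run in one stage holds: the path has a single stage.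

Past the summit, look again at H1-H9, H1-C1 and C9-H9: once 99% of the stretch of the path in which the bonds change lies behind, the electronic energy at B3LYP-D3(BJ)/def2-SVP in the gas phase has come to 37.0 kcal/mol above the minimum at the reactant end of the path; H1-H9 measures 0.77 Å (bond order 0.93), H1-C1 measures 2.15 Å (0.04), C9-H9 measures 2.15 Å (0.04).

At 99% of that stretch the path is not yet at its end: the energy there lies 20.1 kcal/mol above the minimum at the product end of the path. The calculation gives a 16.9 kcal/mol reaction energy in electronic energy between the minima at the two ends of the path at B3LYP-D3(BJ)/def2-SVP in the gas phase.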